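`[CuH:4]<-1<-2(<-[CH2:3]=[CH:1]1CNC(=S)N/N=C1/c3cc(C)ccc3N(C)C1=O)<-[P](C)(CC[P]2(C)C)C`

I begin with the organic partner, a terminal alkene held side-on by Cu4 through C1 and C3. C3 is the end carbon and C1 the inner one. The chain on C1 ends in a thiosemicarbazone of a fused lactam ring system. Here is the step.

`[CuH:4]<-1<-2(<-[CH2:3]=[CH:1]1CNC(=S)N/N=C1/c3cc(C)ccc3N(C)C1=O)<-[P](C)(CC[P]2(C)C)C>>[Cu:4]<-1([CH2:3][CH2:1]CNC(N/N=C2\C(=O)N(c3c2cc(cc3)C)C)=S)<-[P](C)(C)CC[P]1(C)C`

I look at the metal next. In the starting complex Cu4 bears bis(dimethylphosphino)ethane. Both phosphorus atoms hold the metal, forming a chelate ring. H4 sits on Cu4 as a hydride. What happens here is the shift of a hydride from copper to the inner carbon of a bound alkene. As drawn, C1-H4 forms, and Cu4-H4 and Cu4-C1 break. The final form is an alkyl on copper, with Cu4 on C3.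

Which carbon gets the hydride? The drawing set the direction of addition, the calculation did not find it, and the direction that puts Cu4 on C1 is not covered here. Could the thiourea or the hydrazone take the hydride instead? Whether the hydride would take another group of the molecule first was not examined. Where does this step sit? This is one step of the cycle, from a complex taken as formed. Which spin state do I use? The complex was treated as a singlet at all three points. The neural network potential OrbMol v2 supplied both geometries and energies; the potential was trained to reproduce ωB97M-V/def2-TZVPD, and geometries and energies carry a correction from a small network, which learned at that level from related steps but from none that leave copper on the end carbon. I note one caveat before any values. Zero-point energy is missing from the electronic energies, and a hydrogen moves in this step.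

Now I read the shape. Cu4-H4 moves from 1.58 Å in the starting form to 1.62 Å at the top of the barrier. Cu4-C1 passes from 2.13 Å in the starting form to 2.09 Å at the top of the barrier. C1-C3 moves from 1.36 Å in the starting form to 1.42 Å at the top of the barrier. C1-H4 is 1.64 Å at the top of the barrier. No bond lengths are quoted for the end, as too few were checked.

Then I turn to the energies. Values are gas-phase electronic energy, counted from the first minimum. I read an activation barrier of 10.1 kcal/mol. The barrier rests on one starting conformer. The end lies 19.6 kcal/mol below the start. The final form faces 29.7 kcal/mol for the reverse step.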